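`CC(=O)[N-:9][N+:4](C)=[CH2:5].N#Cc1cccc([C:8]#[CH:7])c1>>CC(=O)[N:9]1[N:4](C)[CH2:5][C:8](c2cccc(C#N)c2)=[CH:7]1`

`CC(=O)[N-:9][N+:4](C)=[CH2:5].N#CC[C:8]#[CH:7]>>CC(=O)[N:9]1[N:4](C)[CH2:5][C:8](CC#N)=[CH:7]1`

Taken from left to right as drawn, each of the two reactions is a 1,3-dipolar cycloaddition of an azomethine imine to an alkyne.

The single change between the two structures is the group on C8. The 3-cyanophenyl member carries there a benzene ring, bonded through one ring carbon, with the cyano group at the meta position; the cyanomethyl member carries a methylene carbon that bears the cyano group. On the left-hand side of each reaction stand two molecules. One is the azomethine imine, in which N4 bears a methyl group, is double-bonded to the methylene carbon C5 and is formally positive, while N9 bears an acetyl group and is formally negative. The other is a terminal alkyne, with C7 bearing hydrogen and C8 bearing the changed group. On the right-hand side stands one molecule, with a five-membered ring of N9, N4, C5, C8 and C7. C5-C8 and N9-C7 are new bonds. C5-N4 drops to a single bond, and C8-C7 drops to a double bond. No pair of atoms bonded on the left-hand side stands unbonded on the right-hand side, and the formal charges on N4 and N9 are gone. The changed group sits directly on C8 on both sides, on an alkyne carbon at the left and on a ring carbon at the right, an atom whose bonds change. The cyano group stands off C8, separated from it by the methylene carbon in the cyanomethyl member and by three ring carbons in the 3-cyanophenyl member.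

Lower means further towards the negative; at 1.0 kcal/mol or less apart, two reaction energies are too close to call; the structures of reactants and products were optimised once, at B3LYP-D3(BJ)/def2-SVP, and their harmonic frequencies come from that level too; what is compared throughout is the reaction energy at B3LYP-D3(BJ)/def2-SVP in the gas phase; either member's reaction energy is a difference between the separate, relaxed molecules of the two sides: right-hand side less left-hand side; the conditions behind a free energy are an ideal gas at 1 atm for each molecule, and 298.15 K; where two molecules become one, the free motion of two is traded for vibration in one, and the entropy so lost puts the reaction energy in free energy above the electronic one. The 3-cyanophenyl member's reaction energy in electronic energy amounts to -67.0 kcal/mol, the cyanomethyl member's to -67.9 kcal/mol: too close to call, the difference being 0.9 kcal/mol. In free energy the 3-cyanophenyl member shows a reaction energy of -48.8 kcal/mol, the cyanomethyl member one of -50.0 kcal/mol; the two differ by 1.2 kcal/mol, with the cyanomethyl member the lower. The cyanomethyl member's reaction energy less the 3-cyanophenyl member's equals the energy of an exchange on paper, in which the cyanomethyl member's reaction runs forwards and the 3-cyanophenyl member's backwards. The shifts from electronic energy to free energy are +18.2 kcal/mol (the 3-cyanophenyl member) and +17.9 kcal/mol (the cyanomethyl member); the difference reads -0.9 kcal/mol in electronic energy and -1.2 kcal/mol in free energy and so changes by 0.3 kcal/mol. For this class the count runs over 263 pairs, which draw on 257 reactions: one reaction energy shifts by 18.0 kcal/mol and a pair's difference by 0.5 kcal/mol (median sizes); in eight pairs out of ten the difference changes by 1.0 kcal/mol at most; of 197 pairs with a lower member in electronic energy, that member is still the lower in free energy in 194, the other one in none, and the call is too close in 3; this pair is one of the pairs counted for the class. In the case of one more pair from this class, take the difference in free energy to be its value in electronic energy: within 1.0 kcal/mol of that value eight times out of ten; the lower member stays the lower in 194 of 197 pairs that can be ranked; one reaction energy alone shifts by 18.0 kcal/mol in the median, at least double the 0.5 kcal/mol of a difference; whether the harmonic treatment is right in itself, these counts do not say. Held against that rule, this pair's difference changes by 0.3 kcal/mol, within the rule's 1.0 kcal/mol; the call is too close in electronic energy; in free energy the lower reaction energy belongs to the cyanomethyl member.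

How often such an estimate holds was counted on some computed cases of the class; for further cases it may hold less often.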